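Which bonds change in the step `N[C@@H:1](CO)[C:9]#[N:5]>>N[C@@H:1](CO)[N+:5]#[C-:9]`, and how does its barrier stand among the steps that share those bond changes? C1-N5 has to be made and C1-C9 has to be broken. A carbon-nitrogen bond forms and a carbon-carbon bond breaks: this step and the other members of its class, steps that start from one molecule, taken from two public data sets and computed anew, share this pattern of bonds. Membership goes by the changing bonds and by which of them share an atom, not by what else the molecule bears; the largest member has 10 non-hydrogen atoms.

The reactant, `[N:5]#[C:9][C@@H:1](N)CO`, is an acyclic molecule with six non-hydrogen atoms. Its centre is C1, a stereocentre that carries four different substituents: an amino group, a hydroxymethyl group, a hydrogen atom and the cyano group. The amino nitrogen is bonded directly to C1, and the hydroxymethyl group is attached through its methylene carbon. The cyano group is attached through its carbon, C9, by the single bond C1-C9, and C9 is joined by a triple bond to the terminal nitrogen N5. N5 has no other neighbour, and every atom in the drawing is formally neutral. Three atoms react: C1, C9 and N5, with C9 lying between the other two in the reactant. The product, `[C-:9]#[N+:5][C@@H:1](N)CO`, is an isocyanide: the new single bond C1-N5 attaches the group to C1 through nitrogen, N5 now bears C1 and C9 and a formal positive charge, and C9, with N5 as its sole neighbour, bears a formal negative charge.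

Counted from the minimum at the reactant end of the path: electronic energies, gas phase, geometries from B3LYP-D3(BJ)/def2-SVP throughout. This step's barrier is 52.6 kcal/mol at B3LYP/def2-SVP and 51.9 kcal/mol at B3LYP-D3(BJ)/def2-SVP: it moves by -0.7 kcal/mol. That move has a median of -0.3 kcal/mol in its class (297 steps computed alike) and runs from -1.0 kcal/mol to +0.4 kcal/mol in eight of ten: this step lies inside that span. A small median move, -0.3 kcal/mol: the allowance is what to mind; take the barrier at B3LYP/def2-SVP of a next step computed alike and add the median of its class; the barrier at B3LYP-D3(BJ)/def2-SVP should lie within 0.7 kcal/mol of that: in the class itself that held for eight of ten or more of the steps. On this step itself the barrier at B3LYP/def2-SVP lies 0.7 kcal/mol from the one at B3LYP-D3(BJ)/def2-SVP; the median added brings it to 52.3 kcal/mol, 0.4 kcal/mol away: within the allowance. The 297 steps counted include this step.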